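The structures come first: `CCC[NH2+:3][C@](OCC(F)(F)F)([C@H](CO)N1C(=O)[C@@H](C)S[C@H]1c1cccc(Oc2ccc(C(C)(C)C)cc2)c1)[O-:5].c1cc[nH:6][c:9](=[O:8])c1>>CCC[NH:3][C@](OCC(F)(F)F)([C@H](CO)N1C(=O)[C@@H](C)S[C@H]1c1cccc(Oc2ccc(C(C)(C)C)cc2)c1)[OH:5].c1cc[n:6][c:9]([OH:8])c1`. The forecaster pictured the pyridone as a two-point shuttle on the substrate. In the substrate N3 carries the positive formal charge and O5 the negative one, and both sit on the same carbon, which also bears the trifluoroethoxy group. In the pyridone H6 sits on N6, and O8 is the carbonyl oxygen on C9. Two bonds form, O5-H6 and H3-O8, and two break, N3-H3 and N6-H6.

The forecaster reasoned that the separated charges would make the substrate very high in energy in the gas phase. The forecaster judged the alkoxide oxygen to be the strongest base present. H6 was therefore expected to move first and to lie largely on O5 in the transition structure. That should leave developing anionic character on the pyridone ring. The forecaster reasoned that this charge would make O8 more basic and would pull H3 from N3. The transfer of H3 was expected to define the barrier. The forecaster expected only a modest stretch of N3-H3 in the transition structure because the ammonium group should be fairly acidic and the developing oxygen a good acceptor. The H3-O8 contact was expected to remain long. The forecaster assumed that thermal corrections would lower the barrier further, since the stretching modes of the moving protons would be lost at the transition state. It concluded that the free energy barrier would lie beneath the electronic one.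

Now the calculation. As drawn, the step is a proton relay by way of 2-pyridone that turns a zwitterionic tetrahedral adduct into the neutral one. The origin of the energies and coordinates is OrbMol v2, a neural network potential. Barriers start from the minimum on the reactant side, as gas-phase free energy (low modes after Grimme, 298 K, 1 atm); at the reactant end the molecules form a single complex. For this step the computation finds a barrier that comes to 5.1 kcal/mol. The blind forecast of 3.0 kcal/mol for the barrier lies 2.1 kcal/mol under the calculated value. Next comes a 1.3 kcal/mol reaction energy from one end of the path to the other, with the products still together as one complex. The bond orders are Wiberg values, computed with GFN2-xTB. Only one starting conformer and arrangement of the partners was followed.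

The geometry begins with H6. The reactant has N6-H6 of length 1.04 Å at the path's start, and the product has O5-H6 of length 0.99 Å in the path's last minimum. The saddle point shows N6-H6 at 1.33 Å at the saddle and an O5-H6 distance of 1.16 Å in the transition state. The same structure has an O5-H6 bond order of 0.48 and an N6-H6 bond order of 0.39, along with an O8-C9 bond order of 1.34.

The next proton is H3, where the saddle point has an N3-H3 bond order of 0.59 and an H3-O8 bond order of 0.29. On the nitrogen side, the reactant has N3-H3 measuring 1.05 Å at the path's reactant end, and the saddle point has N3-H3 of length 1.16 Å at the saddle. The guess of 1.15 Å for N3-H3 is 0.01 Å shorter than the calculated value. On the O8 side, the product has H3-O8 measuring 1.00 Å at the path's end, and the saddle point has an H3-O8 distance of 1.36 Å at the saddle. The guess of 1.42 Å for H3-O8 is 0.06 Å longer than the calculated value. The potential mimics ωB97M-V in def2-TZVPD. The energy of the saddle point was lowered by three tenths of a kcal/mol, a correction fitted to DFT on related steps.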